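Read from the structures of `COC[C@H:4]1[CH:2]=[CH:3][CH2:6][N:7]=[N:5]1>>COC/[CH:4]=[CH:2]\[CH:3]=[CH2:6].[N:7]#[N:5]`, the one substituent on the ring is a methoxymethyl group, and it sits on C4, a reacting atom. As drawn, from left to right, this step is a retro-Diels-Alder loss of dinitrogen from a 3,6-dihydropyridazine to a diene. The reactant `COC[C@H:4]1[CH:2]=[CH:3][CH2:6][N:7]=[N:5]1` is a six-membered ring of four carbons and two nitrogens, closed in the order C4, C2, C3, C6, N7, N5. C4 is a stereocentre: it carries one hydrogen, the methoxymethyl group, the ring nitrogen N5 and the ring carbon C2. C6, the other carbon bonded to nitrogen, is a plain methylene with two hydrogens. Between these two saturated carbons lie two bridges of two atoms each: the carbon-carbon double bond C2-C3 on one side, the nitrogen-nitrogen double bond N7-N5 on the other. The ether oxygen of the side chain stands one carbon away from C4 and takes no part in any bond change as drawn. Two bonds break, C4-N5 and C6-N7, and these are the two ring bonds from carbon to nitrogen. The ring opens at both, and the two nitrogens leave as one molecule, `[N:7]#[N:5]`, in which N7-N5 rises to a triple bond. The four ring carbons remain as the open chain of `[CH2:6]=[CH:3]/[CH:2]=[CH:4]\COC`: C4-C2 rises to a double bond, C3-C6 rises to a double bond, and C2-C3 drops to a single bond. C4 now bears its hydrogen and the methoxymethyl group at one end of the chain and is a stereocentre no longer, while C6 is a terminal methylene. The new C4-C2 double bond is drawn cis, with the methoxymethyl group and C3 on the same side. The geometries come from B3LYP-D3(BJ)/def2-SVP; the barriers, electronic energies in the gas phase, count from the reactant at its lowest located minimum. The barrier of this step: 15.6 kcal/mol at B3LYP-D3(BJ)/def2-SVP; 19.5 kcal/mol at ωB97M-V/def2-TZVP; the move, +3.9 kcal/mol. The class's own record, 326 steps computed alike: a median move of +3.3 kcal/mol, eight of ten from +2.5 kcal/mol to +4.4 kcal/mol: this step lies inside that span. For a next step of this class computed alike: add the class's median to the barrier at B3LYP-D3(BJ)/def2-SVP and allow for 1.1 kcal/mol: so near the sum came to the barrier at ωB97M-V/def2-TZVP in eight of ten or more of these steps. Tried on this step: 18.9 kcal/mol expected, 19.5 kcal/mol found at ωB97M-V/def2-TZVP: off by 0.6 kcal/mol, inside the allowance.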